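`COC(=O)[C:8]1=[C:10](C(F)(F)F)[C@:4]2(Cl)[C:3](=O)[O:5][C@H:11]1[CH:2]=[CH:9]2`

Bonds C4-C3 and C11-O5 are the ones at issue in the reaction as drawn, `COC(=O)[C:8]1=[C:10](C(F)(F)F)[C@:4]2(Cl)[C:3](=O)[O:5][C@H:11]1[CH:2]=[CH:9]2>>O=[C:3]=[O:5].COC(=O)[c:8]1[cH:11][cH:2][cH:9][c:4](Cl)[c:10]1C(F)(F)F`. The step drawn here, read from left to right, is a retro-Diels-Alder loss of carbon dioxide from the bicyclic adduct of a 2-pyrone and an alkyne. Two bonds break, C4-C3 and C11-O5, and no bond forms between atoms that are unbonded in the reactant. The reactant, `COC(=O)[C:8]1=[C:10](C(F)(F)F)[C@@:4]2(Cl)[CH:9]=[CH:2][C@@H:11]1[O:5][C:3]2=O`, is a single molecule with a six-membered carbocycle spanned by a lactone bridge. Its bridgehead carbons are C4 and C11. C4 carries a chlorine atom and is bonded to C3, C9 and C10; C11 carries a hydrogen atom and is bonded to O5, C2 and C8. C3 is the carbonyl carbon of the lactone bridge, and O5 is its ring oxygen. C10 bears the trifluoromethyl group and C8 bears the methyl ester group, and these two carbons share the double bond C10-C8. C9 and C2 each carry one hydrogen atom and share the double bond C9-C2. The product side holds two molecules. One is carbon dioxide, `O=[C:3]=[O:5]`, made up of C3, O5 and the carbonyl oxygen on C3; O5-C3 rises to a double bond. The other, `COC(=O)[c:8]1[cH:11][cH:2][cH:9][c:4](Cl)[c:10]1C(F)(F)F`, is a benzene ring built from C8, C11, C2, C9, C4 and C10. Its three substituents stand on neighbouring ring carbons. C4-C9, C4-C10, C2-C11 and C11-C8 are single bonds in the reactant and gain double-bond character in the benzene ring. Both levels are run on one set of geometries, from B3LYP-D3(BJ)/def2-SVP; a reaction energy is the difference between the separate, relaxed molecules of the two sides; all energies are electronic energies in the gas phase. From B3LYP-D3(BJ)/def2-SVP to ωB97M-V/def2-TZVP this step's reaction energy goes from -50.6 kcal/mol to -47.5 kcal/mol, a shift of +3.1 kcal/mol. In this class, with 367 steps counted, the shift has its median at +3.6 kcal/mol; +3.0 kcal/mol to +4.4 kcal/mol holds eight of ten; this step, one of those counted, lies inside that span. For a further step of this class, its reaction energy at B3LYP-D3(BJ)/def2-SVP plus 3.6 kcal/mol stands for the one at ωB97M-V/def2-TZVP, give or take 0.8 kcal/mol, that span's farthest reach from its median; the margin is on the shift between the two levels alone, not on how accurate either level is. This step by the rule: -50.6 kcal/mol plus 3.6 kcal/mol comes to -47.0 kcal/mol; at ωB97M-V/def2-TZVP the calculation gives -47.5 kcal/mol; 0.5 kcal/mol apart, inside the margin.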